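Which bonds change, and between which named atoms, in the step `CC(C)(C)/[C:5](=[CH:3]/[N-:7][N+:6]#[C:9]C)[CH3:10]>>CC(C)(C)[C:5](/[CH:3]=[N:7]\[N:6]=[CH:9]\C)=[CH2:10]`?

In the reactant, C5 bears a tert-butyl group and the methyl carbon C10, which holds H10, and C5 is double-bonded to C3. C3 carries one hydrogen and is joined to N7, which bears the negative formal charge. N7 is bonded to N6, which bears the positive formal charge and is triple-bonded to C9, and C9 carries a methyl group and no hydrogen.

The step drawn here, read from left to right, is a [1,6] shift of hydrogen from a methyl group, cis to the dipole on the far carbon of the vinyl group, to the nitrile carbon of an N-vinyl nitrile imine, giving an azine. This shift is one of two rival steps of this nitrile imine, and this calculation does not show it to beat the other, ring closure to a 4H-pyrazole.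

H10 passes from C10 to C9: the C10-H10 bond breaks and the H10-C9 bond forms. C10-C5 rises to a double bond, and C10 becomes a methylene end. C5-C3 drops to a single bond. C3-N7 rises to a double bond. N6-C9 is drawn as a triple bond in the reactant and as a double bond in the product, where C9 bears the former H10 and its methyl group. The product is drawn with no formal charge on N6 or N7.

Nothing was optimised in a solvent model: the gas-phase geometries are kept, and the energy in such a model is computed on them as they are; every barrier here is an electronic energy at B3LYP-D3(BJ)/def2-SVP; a barrier is counted from the reactant at its lowest located minimum. This step's barrier is 24.8 kcal/mol in the gas phase and 24.4 kcal/mol in a conductor-like polarizable continuum model of toluene; that makes a shift of -0.4 kcal/mol. With 99 steps of this class counted, a median shift of -0.3 kcal/mol is found, and a span of -0.5 kcal/mol to -0.1 kcal/mol for eight of ten; this step is one of the counted; it lies within that span. Turning to a further step of this class, take 0.3 kcal/mol off the value in the gas phase, and the result estimates that step's barrier in the conductor-like model of toluene, in most cases within 0.2 kcal/mol, the span's greatest distance from the median; the margin speaks of the shift alone and leaves open whether the continuum model is right; more than half of the median shift is margin here (0.2 kcal/mol of 0.3 kcal/mol): the direction carries to a further step, the size much less so. On the present step 24.8 kcal/mol less 0.3 kcal/mol comes out at 24.5 kcal/mol, beside 24.4 kcal/mol computed in the conductor-like model of toluene, a distance of 0.1 kcal/mol, inside the margin; with nothing taken off the gap would be 0.4 kcal/mol.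

How often such an estimate holds was counted on some computed cases of the class; for further cases it may hold less often.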